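`O=[S:7]1(=O)[CH2:4][CH:8]=[CH:3][C@@H:6]1C1CCC1`

What does exchanging the cyclobutyl group on C6 for a 3-fluorophenyl group do to the loss of sulfur dioxide from `O=[S:7]1(=O)[CH2:4][CH:8]=[CH:3][C@@H:6]1C1CCC1` and `O=S1(=O)CC=C[C@@H]1c1cccc(F)c1`?

In both reactants S7 bears two oxygens and sits in a five-membered ring, bonded to C4 and C6. C4 is a methylene end, and C6 carries one hydrogen and the varied group. The change therefore sits directly on an atom that loses a bond. The cyclobutyl group is a saturated ring, and the 3-fluorophenyl group is a phenyl ring with fluorine at the meta position. C4-S7 and C6-S7 break, C4-C8 and C3-C6 rise to double bonds, and C8-C3 drops to a single bond.

The forecaster reasoned that the p orbital developing at C6 could conjugate with an aryl ring as C6-S7 lengthens. It thought the meta fluorine would leave this conjugation essentially untouched. The forecaster argued that the saturated cyclobutyl ring could not conjugate with the forming double bond. The forecaster expected the 3-fluorophenyl member to have the lower barrier and guessed a figure for the gap.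

Energies are given in electronic energy at ωB97M-V/def2-TZVP//B3LYP-D3(BJ)/def2-SVP in the gas phase, unless something else is named, and a barrier is counted from the reactant at its lowest located minimum. The blind forecast that the 3-fluorophenyl member would have the lower barrier holds: the barrier in electronic energy above the reactant at its lowest located minimum at ωB97M-V/def2-TZVP//B3LYP-D3(BJ)/def2-SVP in the gas phase for the cyclobutyl member, 37.3 kcal/mol, is higher than that for the 3-fluorophenyl member, 34.7 kcal/mol. As for the size of the gap, the blind forecast of 2.5 kcal/mol for the gap by which the 3-fluorophenyl member would lie below the other, both barriers taken in electronic energy above the reactant at its lowest located minimum at ωB97M-V/def2-TZVP//B3LYP-D3(BJ)/def2-SVP in the gas phase, came out 0.1 kcal/mol too small, which counts as a hit. Taken from one member to the other, the barrier in electronic energy above the reactant at its lowest located minimum at ωB97M-V/def2-TZVP//B3LYP-D3(BJ)/def2-SVP in the gas phase of the cyclobutyl member lies 2.6 kcal/mol above that of the 3-fluorophenyl member.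

The questions at the transition state start with the breaking bonds C4-S7 and C6-S7 and the charges on the atoms they join. By bond order is meant the Wiberg bond order in the IAO basis, by charge the IAO charge, at B3LYP-D3(BJ)/def2-SVP. The two members are about the same in the mean share of their change in bond order that the two breaking bonds have made, the charge on C4, the charge on C6 and the charge on S7, all at the transition state.

How evenly do the bonds change? The synchronicity at the transition state of the 3-fluorophenyl member, 0.84, is smaller than that at the transition state of the cyclobutyl member, 0.93. Where on the path does the saddle point stand? The transition state is central in both members. And where does the step end? The reaction energy in electronic energy between the separate, relaxed molecules of the two sides at ωB97M-V/def2-TZVP//B3LYP-D3(BJ)/def2-SVP in the gas phase for the cyclobutyl member, 18.5 kcal/mol, is higher than that for the 3-fluorophenyl member, 15.9 kcal/mol.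

The final comparison concerns the barriers from the method that supplied the geometries: the barrier in electronic energy above the reactant at its lowest located minimum at B3LYP-D3(BJ)/def2-SVP in the gas phase for the cyclobutyl member, 22.9 kcal/mol, is higher than that for the 3-fluorophenyl member, 19.2 kcal/mol.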